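Bonds to make and break, read off `CC(=O)[C:2]#[N+:9][O-:1].C1COC([C:6]#[N:8])O1>>CC(=O)[c:2]1[n:9][o:1][c:6](C2OCCO2)[n:8]1`: C2-N8 and O1-C6 form, and nothing has to break outright. As drawn, from left to right, this step is a 1,3-dipolar cycloaddition of a nitrile oxide to a cyano group. Note to self, the left partner first. In `CC(=O)[C:2]#[N+:9][O-:1]` the chain runs C2, N9, O1: C2 is triple-bonded to N9, N9 carries the positive formal charge and O1 the negative one. C2 has one other neighbour, the carbonyl carbon of an acetyl group, and no hydrogen. Now the other partner. In `[N:8]#[C:6]C1OCCO1` C6 is triple-bonded to N8, and N8 has no other neighbour. C6 also bears a saturated five-membered ring, attached through the ring carbon that stands between the two ring oxygens. The nitrile oxide supplies three atoms of the new ring, the cyano group two. C2-N9 drops to a double bond. N8-C6 drops to a double bond too. The product `CC(=O)[c:2]1[n:9][o:1][c:6](C2OCCO2)[n:8]1` is an oxadiazole: a five-membered ring running C2, N9, O1, C6, N8, with no formal charges. The zero of every barrier is the separated molecules; the structures are the gas-phase ones throughout, and a solvent model is laid on them in single-point calculations; the level is B3LYP-D3(BJ)/def2-SVP throughout, and the kind of energy is electronic. From the gas phase to a conductor-like polarizable continuum model of acetonitrile this step's barrier goes from 8.0 kcal/mol to 11.9 kcal/mol: a change of +3.9 kcal/mol. In the class as counted, 66 steps, the shifts centre on a median of +3.7 kcal/mol, with eight of ten inside +2.7 kcal/mol to +5.1 kcal/mol; this step belongs to those counted and lies within that span. When a further step of the class is taken up, the barrier in the gas phase plus 3.7 kcal/mol serves as the estimate of the one in the conductor-like model of acetonitrile; that estimate has a margin of 1.4 kcal/mol (so far does the span reach from its median); what the margin covers is the shift's spread among the counted steps, not a model's error. With this step's own numbers the rule reads 8.0 kcal/mol plus 3.7 kcal/mol, or 11.7 kcal/mol; the barrier computed in the conductor-like model of acetonitrile is 11.9 kcal/mol, so that 0.2 kcal/mol lies between the two, inside the margin; the barrier in the gas phase, left as it is, lies 3.9 kcal/mol from the value computed in the conductor-like model of acetonitrile.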